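`Cl[C:7]([CH:1]=[CH2:5])=[CH2:2].C[N:3]=[O:6]`

Bonds to make: C2-N3 and C5-O6 form, the two new single bonds of this step, and no bond breaks outright. C2-C7, C1-C5 and N3-O6 each drop to a single bond, while C7-C1 rises to a double bond. Whole thing as drawn: `Cl[C:7]([CH:1]=[CH2:5])=[CH2:2].C[N:3]=[O:6]>>C[N:3]1[CH2:2][C:7](Cl)=[CH:1][CH2:5][O:6]1`.

The carbon partner is chloroprene, `Cl[C:7]([CH:1]=[CH2:5])=[CH2:2]`. Its four-carbon chain runs C2, C7, C1, C5. C2 and C5 are the two terminal methylene carbons, and each carries only hydrogens. The chlorine is on C7, an inner carbon directly bonded to the C2 end. C1, the other inner carbon, carries one hydrogen.

The other partner is nitrosomethane, `C[N:3]=[O:6]`. A methyl group is on N3, and O6 is the terminal oxygen, with no group of its own. So of the four atoms at the two ends of the new connections, C2, C5, N3 and O6, one bears a methyl group and none bears the chlorine; the chlorine is one atom in from C2.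

Reading the connections off the labels: the nitrogen goes on the methylene next to the chlorine-bearing carbon, and the oxygen goes on the methylene at the far end of the chain. At the transition state the reacting atoms form a ring of six atoms, and the approach is endo.

The product is `C[N:3]1[CH2:2][C:7](Cl)=[CH:1][CH2:5][O:6]1`, a neutral six-membered ring. Going round it: N3, C2, C7, C1, C5, O6, and back to N3, so nitrogen and oxygen are neighbours in the ring. The methyl group stays on N3, which now has three neighbours: the methyl carbon, C2 and O6. The chlorine stays on C7, now a vinylic ring carbon, and C1 keeps its hydrogen. C2 and C5 end up as ring methylenes, C2 between N3 and C7, C5 between C1 and O6.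

This reaction's class has a card, which rests on 34 reactions of our own computing; each is, as drawn, a hetero-Diels-Alder reaction of a diene with a heterodienophile, and has a path that joins its two ends; all of them are computed here along the path that takes the endo approach, form pairings other than those of a cyclopentadiene, a furan, butadiene, a 1-substituted open-chain diene or a 2-substituted open-chain diene with an aliphatic aldehyde, and have 7 to 9 non-hydrogen atoms in all. Energies are electronic energies at ωB97M-V/def2-TZVP//B3LYP-D3(BJ)/def2-SVP in the gas phase; a barrier counts from the separated molecules. From 11.8 kcal/mol to 19.4 kcal/mol run the middle eight tenths of the card's barriers; the median of all is 13.6 kcal/mol. As an estimate for a member left out, the median of the others has a mean absolute error of 2.8 kcal/mol; for 59% of the members it lies within two kcal/mol. The card's estimate for this reaction, made without it, comes to 13.6 kcal/mol. Its calculated barrier is 12.4 kcal/mol. This barrier lies inside the span in which eight of ten of the card's barriers lie. The estimate is 1.2 kcal/mol too high; this miss is smaller than the card's mean error, 2.8 kcal/mol. At the saddle point, for C2-N3 the card's middle eight tenths run from 1.66 Å to 1.97 Å, the card's estimate is 1.93 Å, the calculated length 1.94 Å; for C5-O6 the card's middle eight tenths run from 2.06 Å to 2.64 Å, the card's estimate is 2.56 Å, the calculated length 2.65 Å. By how far its bonds have changed, this is an early transition state.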